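Two reactions are under discussion: `C/[CH:7]=[CH:9]/[CH2:1][Si:8](F)(F)F>>C[C@H:7]([CH:9]=[CH2:1])[Si:8](F)(F)F`, the methyl member, and `F[Si:8](F)(F)[CH2:1]/[CH:9]=[CH:7]/Cl>>F[Si:8](F)(F)[C@H:7](Cl)[CH:9]=[CH2:1]`, the chloro member. As drawn, from left to right, either reaction is a 1,3-silyl shift of an allylsilane.

What stays the same in both reactions is the reacting frame. Each reactant carries a trifluorosilyl group, Si8 with its three fluorines, on the methylene carbon C1; C1 is joined to C9, and C9 is doubly bonded to C7. In both members Si8-C7 forms and Si8-C1 breaks. C9-C7 drops to a single bond, and C1-C9 rises to a double bond. The one group that differs stands on C7: a methyl group in the methyl member, a chlorine atom in the chloro member. It therefore sits directly on an atom that gains a bond, and it stays on C7 from reactant to product. In each product C7 holds Si8, a hydrogen, the varied group and a vinyl group made up of C9 and C1.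

The zero of both barriers is the reactant at its lowest located minimum; the kind of energy and the level stay the same throughout: electronic energy, at B3LYP-D3(BJ)/def2-SVP; both media use one set of geometries, optimised in the gas phase; no lower barrier is named where the two lie within 1.0 kcal/mol. In the gas phase the barrier is 47.1 kcal/mol for the methyl member and 50.8 kcal/mol for the chloro member; between the two lies a gap of 3.7 kcal/mol, the methyl member being the lower. The barriers in a conductor-like polarizable continuum model of acetonitrile are 45.1 kcal/mol for the methyl member and 49.2 kcal/mol for the chloro member: the methyl member has the lower barrier, by 4.1 kcal/mol. The barriers move by -2.0 kcal/mol for the methyl member and by -1.6 kcal/mol for the chloro member between the gas phase and the conductor-like model of acetonitrile; the gap, the chloro member's barrier less the methyl member's, goes from +3.7 kcal/mol to +4.1 kcal/mol: a move of 0.4 kcal/mol. Across 257 counted pairs of 198 reactions in this class, the median size of a barrier's move is 1.1 kcal/mol, that of a gap's move 0.3 kcal/mol; 0.9 kcal/mol or less is the move of eight gaps in ten; 166 of the pairs have a gap that is called in the gas phase: in the conductor-like model of acetonitrile the order is kept in 160 of these, turned round in none and too close to call in 6; the count takes in this pair too. Turning to a further pair of the class, the gap in the gas phase carries over to the conductor-like model of acetonitrile as it is, within 0.9 kcal/mol in eight cases of ten; a single barrier is another matter: its median move, 1.1 kcal/mol, is at least twice the gap's, 0.3 kcal/mol; these numbers leave aside how near the continuum model comes to the truth. This pair's own move of the gap, 0.4 kcal/mol, lies within the 0.9 kcal/mol that covers eight cases of ten; the order of the two holds, with the methyl member the lower in the gas phase as in the conductor-like model of acetonitrile.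

How often such an estimate holds was counted on some computed cases of the class; for further cases it may hold less often.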